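`CO[B:7](OC)[C@H:2]1[CH:1]=[CH:8][C:9](c2ccncc2)=[CH:4]1`

Start with what is drawn. B7 carries two methoxy groups and sits on C2, the one saturated carbon of a five-membered ring. The neighbours of C2 are C1 and C4. C1-C8 and C9-C4 are the two ring double bonds, and C9 carries the pyridyl group.

The step as drawn: `CO[B:7](OC)[C@H:2]1[CH:1]=[CH:8][C:9](c2ccncc2)=[CH:4]1>>CO[B:7](OC)[C@@H:1]1[CH:2]=[CH:4][C:9](c2ccncc2)=[CH:8]1`

As drawn, from left to right, this step is a [1,5]-sigmatropic shift of a boryl group around a cyclopentadiene ring. The two sides of this step are mirror images of one molecule, which a drawing without stereo marks does not show: the step is degenerate.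

Reading the drawing, B7-C1 forms and B7-C2 breaks. C2-C4 rises to a double bond, C8-C9 rises to a double bond, C1-C8 drops to a single bond and C9-C4 drops to a single bond.

How high should the climb be? The forecaster pictured boron bridging C1 and C2 at the saddle point, with its empty p orbital in contact with the ring pi system. It reasoned that the oxygen lone pairs would feed that orbital and weaken the grip of boron on the ring. The five-membered ring should keep C1 and C2 close and limit that cost. The pyridyl group on C9 should take up some of the negative charge building on the ring and ease the climb a bit. For the overall energy, the forecaster concluded that the two sides were the same constitutional isomer, and it expected a thermoneutral step.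

One convention before any energy: what follows is electronic energy at ωB97M-V/def2-TZVP on geometries from B3LYP-D3(BJ)/def2-SVP in the gas phase wherever nothing else is named, with each barrier counted from the reactant at its lowest located minimum. The saddle point stands at a barrier of 15.4 kcal/mol in electronic energy above the reactant at its lowest located minimum at ωB97M-V/def2-TZVP//B3LYP-D3(BJ)/def2-SVP in the gas phase. The blind forecast of 21.0 kcal/mol for the barrier in electronic energy above the reactant at its lowest located minimum at ωB97M-V/def2-TZVP//B3LYP-D3(BJ)/def2-SVP in the gas phase lies 5.6 kcal/mol over the calculated value.

Now the kinds of energy, starting from that bare electronic figure. With the vibrational zero added, I note a barrier of 14.2 kcal/mol in electronic energy with zero-point energy above the reactant at its lowest located minimum at ωB97M-V/def2-TZVP//B3LYP-D3(BJ)/def2-SVP in the gas phase. The enthalpy entry is a barrier of 14.0 kcal/mol in enthalpy above the reactant at its lowest located minimum at ωB97M-V/def2-TZVP//B3LYP-D3(BJ)/def2-SVP in the gas phase. The free energy comes to a barrier of 14.6 kcal/mol in free energy (harmonic, 1 atm) above the reactant at its lowest located minimum at ωB97M-V/def2-TZVP//B3LYP-D3(BJ)/def2-SVP in the gas phase. Going from electronic energy to free energy (harmonic, 1 atm) at B3LYP-D3(BJ)/def2-SVP in the gas phase moves the barrier, counted from the reactant at its lowest located minimum, by 0.8 kcal/mol, which counts as about the same. The low-mode treatment leaves a barrier of 14.6 kcal/mol in free energy (low modes after Grimme, 1 atm) above the reactant at its lowest located minimum at ωB97M-V/def2-TZVP//B3LYP-D3(BJ)/def2-SVP in the gas phase.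

Reminder to self: the standard state of a free energy for dissolved species is the reference concentration at which each species is counted, here a molar one. Moved to that standard state, the harmonic treatment stands at a barrier of 14.6 kcal/mol in free energy (harmonic, 1 M) above the reactant at its lowest located minimum at ωB97M-V/def2-TZVP//B3LYP-D3(BJ)/def2-SVP in the gas phase, and the low-mode one at a barrier of 14.6 kcal/mol in free energy (low modes after Grimme, 1 M) above the reactant at its lowest located minimum at ωB97M-V/def2-TZVP//B3LYP-D3(BJ)/def2-SVP in the gas phase.

Where does the count start? The other starting point is the reactant end of the path, which carries a barrier of 14.0 kcal/mol in electronic energy above the minimum at the reactant end of the path at ωB97M-V/def2-TZVP//B3LYP-D3(BJ)/def2-SVP in the gas phase.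

Last question: where does the step lead? The path ends show a reaction energy of -0.1 kcal/mol in electronic energy between the minima at the two ends of the path at ωB97M-V/def2-TZVP//B3LYP-D3(BJ)/def2-SVP in the gas phase. The geometry functional shows a reaction energy of -0.1 kcal/mol in electronic energy between the minima at the two ends of the path at B3LYP-D3(BJ)/def2-SVP in the gas phase. The relaxed molecules show a reaction energy of 0.0 kcal/mol in electronic energy between the separate, relaxed molecules of the two sides at ωB97M-V/def2-TZVP//B3LYP-D3(BJ)/def2-SVP in the gas phase. The blind forecast of 0.0 kcal/mol for the reaction energy in electronic energy between the separate, relaxed molecules of the two sides at ωB97M-V/def2-TZVP//B3LYP-D3(BJ)/def2-SVP in the gas phase is exactly the calculated value and counts as a hit.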